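How far along its path does the saddle point of this ring opening lie, and does this step go with the others of its class?

Let us begin with the drawing and with what sits on the reacting atoms: `CC(C)(C)[C@H:4]1[C:2](C)=[CH:3][O:5]1>>CC(C)(C)/[CH:4]=[C:2](/C)[CH:3]=[O:5]`. C4 carries a tert-butyl group and one hydrogen, and it is a stereocentre as drawn. C2, its neighbour in the ring, carries a methyl group. The tert-butyl group and the methyl group therefore stand on adjacent ring carbons. C3 carries one hydrogen. O5 carries no substituent: its two bonds go to C3 and C4. Read as a whole, the reactant `C[C:2]1=[CH:3][O:5][C@H:4]1C(C)(C)C` is a four-membered ring of three carbons and one oxygen, with a double bond between C2 and C3. C4 is the one ring carbon outside that double bond, and it is the carbon bonded to the ring oxygen by the bond that is about to go.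

The step drawn here, read from left to right, is a four-electron ring opening of a 2H-oxete.

Now follow the atoms from left to right. O5-C4 breaks, and it is the one bond on the drawing that is cut. No atom enters or leaves, and no new connection appears between atoms that were apart, so the product `C/[C:2]([CH:3]=[O:5])=[CH:4]/C(C)(C)C` is an isomer of the reactant. The other three bonds on the list change their order. O5-C3 rises to a double bond. C3 and O5 are now an aldehyde group, and C3 keeps its hydrogen. C2-C4 rises to a double bond. C3-C2 drops to a single bond. The four ring atoms end as an open chain, in the sequence C4, C2, C3, O5, with C4 and O5 at its two ends. In that chain C4 holds the tert-butyl group and its hydrogen, and it is an alkene carbon, no longer a stereocentre. C2 holds the methyl group and the aldehyde group. Across the new double bond the drawing places the tert-butyl group on the side opposite the methyl group, which puts it on the same side as the aldehyde group.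

Energies are electronic, at B3LYP-D3(BJ)/def2-SVP in the gas phase, counted from the minimum at the reactant end of the path; how far a bond has come means the share made of its change in Wiberg bond order between the path's two ends. The step has a barrier of 29.6 kcal/mol and a reaction energy of -20.3 kcal/mol. At the saddle point O5-C4 measures 2.06 Å (bond order 0.47). The breaking bond has come 52% of its way at the saddle point; the 209 steps of its class computed alike show a median of 48%, eight of ten between 45% and 57%: this step lies inside that span. These steps split at their median reaction energy, -27.6 kcal/mol: the more downhill half has its saddle points at a median of 48%, the other half at 50%: 2 points apart, the more downhill half the less far along, but step by step the tie is weak (a correlation of +0.23 between reaction energy and progress; under +0.50): in this class the two halves do not part clearly; this step is of the less downhill half. Its class beside two others computed alike, in the order of their median reaction energies; each gives that median and the median of how far the bonds have come at the saddle points: 410 steps of the kind a 1,3-dipolar cycloaddition of a nitrile sulfide to an alkene: -33.6 kcal/mol, 27%; this step's own class, 209 steps: -27.6 kcal/mol, 48%; 54 steps of the kind an ester pyrolysis (syn elimination of an acid from a carboxylic or carbonic ester): +9.6 kcal/mol, 53%. On a next step of this step's class allow for 9 points to either side of the class's median: eight of ten or more of its steps lie within that. At the more reliable ωB97M-V/def2-TZVP the median reaction energy for the 1,3-dipolar cycloaddition of a nitrile sulfide to an alkene would be about -44 kcal/mol in place of -33.6 kcal/mol.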